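What happens to the bonds in `CC(=O)[N:3]=[S@:1](c1ccccc1)[CH2:4][CH:9]=[CH2:2]>>CC(=O)[N:3]([CH2:2][CH:9]=[CH2:4])[S:1]c1ccccc1`?

C2-N3 has to be made and C4-S1 has to be broken. The step drawn here, read from left to right, is a [2,3] rearrangement of an allyl sulfilimine to an N-allyl sulfenamide.

Take the left side of the arrow. The sulfilimine `[CH2:2]=[CH:9][CH2:4][S@:1](=[N:3]C(C)=O)c1ccccc1` is a single open-chain molecule with one phenyl ring. Its sulfur, S1, is drawn as a stereocentre with a defined configuration; it bears the phenyl ring, a double bond to N3 and a single bond to C4. The nitrogen N3 carries an acetyl group, and on this side it has no bond to any atom of the allyl chain. That chain runs from the methylene carbon C4 through C9, which bears one hydrogen, to the terminal methylene carbon C2, and its double bond lies between C9 and C2.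

Now take the right side. The sulfenamide `[CH2:4]=[CH:9][CH2:2][N:3]([S:1]c1ccccc1)C(C)=O` is again a single molecule, and the allyl chain is bound to nitrogen through C2. The nitrogen N3 bears three groups: the acetyl group, the sulfur S1 and the chain. The sulfur-nitrogen link is drawn single here, and S1 is drawn with two single bonds, one to N3 and one to the phenyl ring, and as no stereocentre. Within the chain, C9-C4 rises to a double bond and C2-C9 drops to a single bond.

In this class one molecule becomes another; everything here is at B3LYP-D3(BJ)/def2-SVP in the gas phase, the geometries and harmonic frequencies too; the two reaction energies told here are taken between the reactant and the product, each at its lowest located minimum, as the product side's energy less the reactant side's. The correction of this step is +1.0 kcal/mol: its reaction energy is -29.4 kcal/mol in electronic energy and -28.4 kcal/mol with zero-point energy. With the count of molecules unchanged no vibration is won from free motion or lost to it; each vibration holds zero-point energy even at absolute zero, and the correction comes from how stiff the vibrations are on either side. Over 17,607 computed steps of every class in which one molecule becomes another (up to 26 non-hydrogen atoms), the middle one of the corrections is 0.0 kcal/mol; four in five stay between -0.9 kcal/mol and +1.9 kcal/mol; so the rule by the count of molecules reads, for a step of no known class: its electronic reaction energy unchanged, with 1.9 kcal/mol as the margin. The 70 steps counted for this class have their median correction at +1.1 kcal/mol, and four in five of the corrections lie between +0.6 kcal/mol and +1.3 kcal/mol; this step's own correction lies inside that range. On a further step of the class the estimate of the reaction energy with zero-point energy is its electronic reaction energy plus 1.1 kcal/mol, with a margin of 0.5 kcal/mol (how far that range reaches from its median: at least four in five of the counted steps stay within that margin); a margin here is on the correction alone, not on the reaction energy's own accuracy. On this step the rule by the count of molecules adds nothing: -29.4 kcal/mol against -28.4 kcal/mol computed, 1.0 kcal/mol apart, inside the count's margin of 1.9 kcal/mol. Worked with the class's median, -29.4 kcal/mol plus 1.1 kcal/mol comes to -28.3 kcal/mol, which lies 0.1 kcal/mol from the computed -28.4 kcal/mol, inside the class's margin of 0.5 kcal/mol; the nearer estimate is the class's. The def2-SVP basis is too small for the bonds of oxidised sulfur. With the geometries unchanged, a better level, ωB97M-V/def2-TZVP, gives this step an electronic reaction energy of -23.1 kcal/mol.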